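The forecaster pictured a cheletropic extrusion of carbon monoxide from the five-membered ring. In `CC(=O)N(C)[C:3]1=[CH:8][CH2:7][C:5](=[O:1])[CH2:6]1` the ring runs through C3, C8, C7, C5 and C6, with the carbonyl carbon C5 bonded to C7 and C6, a ring double bond between C3 and C8, and an amide nitrogen on C3. C7-C5 and C6-C5 break, so C5 departs with O1 as `[C-]#[O+]` and the four remaining ring carbons end up as the diene `[CH2:7]=[CH:8][C:3](=[CH2:6])N(C)C(C)=O`. C7-C8 and C3-C6 gain double-bond character, and C8-C3 drops to a single bond.

The forecaster reasoned that C5 would lose both ring bonds in one concerted event. Such a step should be costly, since two carbon-carbon single bonds would weaken at once and the payback from the new pi bonds and the carbon-oxygen triple bond should arrive only late. The amide nitrogen on C3 should break the symmetry of this event. The forecaster argued that the carbons letting go of C5 would take on partial positive character. Positive character on C7 could be relayed through C8 to C3, where the nitrogen lone pair would stabilize it; positive character on C6 would get no direct help from nitrogen. So C7-C5 should be the longer and more broken bond at the transition state, and C6-C5 should stay moderately stretched. The forecaster judged that the nitrogen would also ease the barrier somewhat. Bond breaking should be advanced and the new pi system still unformed at the transition state, so the forecaster concluded that it would be central.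

How high is the barrier? Unless something else is named, an energy here is an electronic energy at ωB97M-V/def2-TZVP on geometries from B3LYP-D3(BJ)/def2-SVP in the gas phase, and a barrier is counted from the minimum at the reactant end of the path. For the loss of carbon monoxide from this ring, the calculation gives a barrier in electronic energy above the minimum at the reactant end of the path at ωB97M-V/def2-TZVP//B3LYP-D3(BJ)/def2-SVP in the gas phase that comes to 54.1 kcal/mol. The blind forecast of 42.0 kcal/mol for the barrier in electronic energy above the minimum at the reactant end of the path at ωB97M-V/def2-TZVP//B3LYP-D3(BJ)/def2-SVP in the gas phase lies 12.1 kcal/mol under the calculated value. The whole step comes with a reaction energy of 24.0 kcal/mol in electronic energy between the minima at the two ends of the path at ωB97M-V/def2-TZVP//B3LYP-D3(BJ)/def2-SVP in the gas phase.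

Now the geometry. The two ring bonds to C5 start from a C7-C5 distance of 1.53 Å at the reactant end of the path and a C6-C5 distance of 1.53 Å. The optimised saddle point has a C7-C5 distance of 2.15 Å at the transition state, and the forecast of 2.25 Å for C7-C5 is 0.10 Å longer than the calculated value and counts as a hit. For the second ring bond it has a C6-C5 distance of 2.10 Å. The forecast of 1.95 Å for C6-C5 is 0.15 Å shorter than the calculated value and counts as a hit. C6-C5 at the transition state, 2.10 Å, is shorter than C7-C5, 2.15 Å.

Bond orders describe the same structure in electronic terms, and bond orders are Wiberg bond orders in the IAO basis and charges are IAO charges, at B3LYP-D3(BJ)/def2-SVP. The two ring bonds to C5 stand at a bond order of 0.39 for C7-C5 at the transition state and a bond order of 0.42 for C6-C5. Within the emerging diene the computed structure has a bond order of 1.45 for C7-C8, a bond order of 1.36 for C3-C6 and a bond order of 1.36 for C8-C3. The departing unit has a bond order of 2.25 for C5-O1. C7-C5 has covered 60% of the way to its product bond order, and C6-C5 has covered 56% of the way to its product bond order. C7-C5 and C6-C5 are about equally far along at the transition state, and on average the two breaking bonds stand at 58% of their change in bond order at the transition state. The saddle point also has a synchronicity of 0.97 at the transition state. Along the path the bonds change in one stage, and along the path C7-C5 and C6-C5 change together. The blind forecast that the transition state would be central holds: this is a central transition state.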